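Look at the reactant with me, `N[C:8](=O)[O:4][C:1]1(O)C[O:6]1`. What sits around the reacting atoms? C1 is a carbon of a three-membered ring, and the ring oxygen is O6. C1 also carries a hydroxyl group and, through O4, a carbamate group whose carbonyl carbon is C8. C8 itself holds an amino group and a carbonyl oxygen. You see that C1 is bonded to three oxygen atoms.

Now read the product, `N[C:8](=O)[O:6]C[C:1](O)=[O:4]`. Where has the carbamoyl unit gone? It sits on O6, and O6 is attached to the methylene carbon alone. So the drawn structures demand these changes: C8-O6 forms, C8-O4 breaks, C1-O6 breaks, and C1-O4 rises to a double bond. The small ring is opened, and C1 ends as the carbon of a carboxylic acid group. Which atoms take part at the saddle point? C8, O4, C1 and O6, and there they form a ring of four atoms.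

The saddle point and the minima on both sides were optimised at B3LYP-D3(BJ)/def2-SVP; the other levels are single points on those geometries. How high is the climb, and how far does the number move when the level changes? One convention before any energy: what follows is electronic energy at B3LYP-D3(BJ)/def2-SVP in the gas phase wherever nothing else is named, with each barrier counted from the minimum at the reactant end of the path.

At the geometry's own level, the calculation gives a barrier of 39.6 kcal/mol in electronic energy above the minimum at the reactant end of the path at B3LYP-D3(BJ)/def2-SVP in the gas phase. For the change from reactant to product, it gives a reaction energy of -28.5 kcal/mol in electronic energy between the minima at the two ends of the path at B3LYP-D3(BJ)/def2-SVP in the gas phase.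

Keep the functional and the basis set, and leave out the dispersion term. What do you get? The calculation gives a barrier of 41.0 kcal/mol in electronic energy above the minimum at the reactant end of the path at B3LYP/def2-SVP//B3LYP-D3(BJ)/def2-SVP in the gas phase. As for the shift, going from B3LYP-D3(BJ)/def2-SVP to B3LYP/def2-SVP//B3LYP-D3(BJ)/def2-SVP, in electronic energy in the gas phase, raises the barrier, counted from the minimum at the reactant end of the path, by 1.4 kcal/mol. Across the step, the calculation gives a reaction energy of -27.7 kcal/mol in electronic energy between the minima at the two ends of the path at B3LYP/def2-SVP//B3LYP-D3(BJ)/def2-SVP in the gas phase.

Now change both functional and basis set. For the climb, the calculation gives a barrier of 47.5 kcal/mol in electronic energy above the minimum at the reactant end of the path at M06-2X/def2-TZVP//B3LYP-D3(BJ)/def2-SVP in the gas phase. Across the step, it gives a reaction energy of -23.9 kcal/mol in electronic energy between the minima at the two ends of the path at M06-2X/def2-TZVP//B3LYP-D3(BJ)/def2-SVP in the gas phase. And the shift of the barrier against the geometry's own level? By the calculation, going from B3LYP-D3(BJ)/def2-SVP to M06-2X/def2-TZVP//B3LYP-D3(BJ)/def2-SVP, in electronic energy in the gas phase, raises the barrier, counted from the minimum at the reactant end of the path, by 7.9 kcal/mol.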